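In `Cl[C:5]([CH:2]=[CH2:7])=[CH2:8].CC[C:6](C)=[S:9]>>CC[C@@:6]1(C)[CH2:8][C:5](Cl)=[CH:2][CH2:7][S:9]1`, two bonds have to be made, C8-C6 and C7-S9. The step drawn here, read from left to right, is a hetero-Diels-Alder reaction of a diene with a thiocarbonyl compound. The diene `[CH2:7]=[CH:2][C:5](=[CH2:8])Cl` is a chain of four carbons, C8, C5, C2 and C7, with double bonds between C8 and C5 and between C2 and C7, and a single bond between C5 and C2. C8 and C7 are its two methylene ends; C5 carries the chlorine atom and C2 carries one hydrogen. The thiocarbonyl compound `CC[C:6](C)=[S:9]` has a double bond between C6 and S9, and C6 carries a methyl and an ethyl group. C8-C5 and C2-C7 each drop to a single bond, C5-C2 rises to a double bond, and C6-S9 drops to a single bond. The product `CC[C@@:6]1(C)[CH2:8][C:5](Cl)=[CH:2][CH2:7][S:9]1` holds a new ring of six atoms, one of them sulfur; C6 is now a stereocentre bearing methyl, ethyl, C8 and S9, and C5 keeps its chlorine beside the new double bond to C2. Electronic energies in the gas phase, barriers from the separated molecules; both levels on geometries from B3LYP-D3(BJ)/def2-SVP. 6.4 kcal/mol at B3LYP-D3(BJ)/def2-SVP, 10.0 kcal/mol at B3LYP-D3(BJ)/def2-TZVP: this step's barrier moves by +3.6 kcal/mol between the two. That move has a median of +3.6 kcal/mol in its class (148 steps computed alike) and runs from +2.6 kcal/mol to +4.5 kcal/mol in eight of ten: this step lies inside that span. Take the barrier at B3LYP-D3(BJ)/def2-SVP of a next step computed alike and add the median of its class; the barrier at B3LYP-D3(BJ)/def2-TZVP should lie within 1.0 kcal/mol of that: for eight of ten or more of the counted steps the allowance was enough. Left as it stands, this step's 6.4 kcal/mol at B3LYP-D3(BJ)/def2-SVP lies 3.6 kcal/mol from its barrier at B3LYP-D3(BJ)/def2-TZVP; the sum with the median is 10.0 kcal/mol, 0.0 kcal/mol the distance left: within the allowance. The 148 steps counted do not include this step.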